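How high is the barrier when a hydrogen passes from carbon to a cationic palladium centre? The step runs between these two complexes: `[Pd+:4]<-1(<-[P:5](CC[P:6]1(C)C)(C)C)[C@@H:1](C(OC)=O)[CH2:3]c1ccccc1Oc1ccc(cc1Cc1[nH]c(on1)=O)O>>[PdH+:4]<-1<-2(<-[P:5](C)(C)CC[P:6]2(C)C)<-[CH:1](=[CH:3]1c1ccccc1Oc1c(Cc2[nH]c(on2)=O)cc(O)cc1)C(=O)OC` What happens here is a beta-hydride elimination at cationic palladium. As drawn, Pd4-H3 forms, and C3-H3 breaks; C3 joins Pd4 as part of the bound alkene. Energies and structures are those of OrbMol v2, which is a neural network potential. In the starting complex Pd4 bears bis(dimethylphosphino)ethane. C1 carries a methyl ester, and C3 carries a phenyl ring whose ortho oxygen leads to another ring bearing a hydroxy group and, through a methylene link, an oxadiazolone ring. At the start H3 and C3 are held by Pd4 in an agostic contact that is not drawn. The complex is a singly charged cation, taken without a counterion. On Pd4, C1 lies opposite P6 at the start and the former H3 opposite P5 at the end; forms with the ligands rearranged were not computed.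

A blind forecast was made from the structures, the kind of step and a remark on the starting form, with no number in view. The forecaster reasoned that the start already stood far along the path, with H3 held on Pd4 and C3-H3 stretched, and that H3 needed only to slide onto the metal while no ligand left and the rigid chelate kept the geometry square-planar, so it looked for a small barrier. The cationic charge, it judged, made Pd4 electrophilic and tightened the agostic hold at the start, which raised the barrier a little. It placed the new hydride opposite a phosphine, where two strongly donating ligands competed, and counted this against the end. The ester on C1 strengthened the Pd4-C1 bond at the start and left an electron-poor alkene that donated weakly to the cationic metal, while the aryl on C3 helped through conjugation only in part, its ortho aryloxy group twisting it, and crowding weakened the side-on hold. It concluded that the step ran mildly uphill. An uphill step, it reasoned, had a late saddle point near the product, with Pd4-H3 almost a full hydride bond and C3-H3 largely broken.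

OrbMol v2 imitates ωB97M-V/def2-TZVPD; a small network taught at this level on similar steps corrected its electronic energies. Electronic energies hold no zero-point energy, and a hydrogen moves in this step. The zero is the starting minimum, in gas-phase electronic energy, except where stated. The calculation finds a barrier that comes to 5.3 kcal/mol in electronic energy. The barrier comes from one initial conformer. On the barrier in electronic energy the forecaster offered 6.0 kcal/mol, which is 0.7 kcal/mol too high. The same saddle point carries 4.9 kcal/mol as the free energy of activation at 298 K and one atmosphere (low modes after Grimme). The correction enters the electronic energy only, and the thermal terms are the potential's own. The step ends 2.8 kcal/mol above its start in electronic energy, and the guess for end minus start in electronic energy, 4.0 kcal/mol, turned out 1.2 kcal/mol too high. In free energy at 298 K, the end minus the start is 3.2 kcal/mol. One barrier of the step, forward or back, lies near the method's error.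

Pd4-C3 is 2.35 Å at the start and 2.34 Å in the transition structure, and Pd4-C1 is 2.06 Å at the start, 2.17 Å at the saddle and 2.33 Å at the end. C1-C3 goes from 1.49 Å through 1.41 Å in the transition state to 1.37 Å. The bound alkene ends with its two groups on one side of the double bond. At the transition state Pd4-P6 reads 2.28 Å; it is 2.35 Å at the start and 2.24 Å at the end. At the saddle point Pd4-P5 reads 2.34 Å; it is 2.27 Å at the start and 2.37 Å at the end. C3-H3 is 1.21 Å at the start and 1.74 Å in the transition state, and the guess for C3-H3 at the transition state, 1.50 Å, ended up 0.24 Å too short. Pd4-H3 is 1.59 Å at the transition state and 1.58 Å at the end, and the forecast of 1.62 Å for Pd4-H3 at the saddle came out 0.03 Å too long.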